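`c1ccc([CH:4]=[N+:5]=[N-:7])cc1.C[C:9]1=[CH:8]C(=O)OC1=O`

Two bonds have to be made here: C4-C9 forms and N7-C8 forms. Nothing is marked as breaking. The partners are `[N-:7]=[N+:5]=[CH:4]c1ccccc1`, which carries the chain C4, N5, N7 next to a phenyl ring, and `C[C:9]1=[CH:8]C(=O)OC1=O`, a cyclic anhydride whose ring alkene is C9-C8. C9 bears the methyl group and C8 bears a hydrogen. With labels, the whole step is `c1ccc([CH:4]=[N+:5]=[N-:7])cc1.C[C:9]1=[CH:8]C(=O)OC1=O>>C[C@:9]12C(=O)OC(=O)[C@H:8]1[N:7]=[N:5][C@H:4]2c1ccccc1`.

Reading the drawn structures, C4 joins the methyl-bearing carbon and the terminal nitrogen N7 joins C8. C4-N5 drops to a single bond, and C9-C8 drops to a single bond as well. The product `C[C@:9]12C(=O)OC(=O)[C@H:8]1[N:7]=[N:5][C@H:4]2c1ccccc1` holds a new ring made of C4, N5, N7, C8 and C9, fused to the anhydride ring along the carbon-carbon bond they share. At the saddle point the reacting atoms form a ring of five atoms.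

All structures, the saddle point and the minima on both sides of it, were optimised at B3LYP-D3(BJ)/def2-SVP in the gas phase. Every other level is a single energy evaluation on those structures. That leaves practical questions for anyone who wants to quote a barrier for this step. How high is the barrier at the level of the geometries? What do the other three levels make of the same saddle point? How far does each stand from the starting value, and what does the dispersion term contribute?

A word on conventions comes before any energy: what follows is electronic energy at B3LYP-D3(BJ)/def2-SVP in the gas phase wherever nothing else is named, with each barrier counted from the separated molecules.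

For the climb to the saddle point, on the geometries optimised at B3LYP-D3(BJ)/def2-SVP, the saddle point's and those of the minima on both sides, the barrier in electronic energy above the separated molecules in the gas phase comes to 6.5 kcal/mol at B3LYP-D3(BJ)/def2-SVP, 18.2 kcal/mol at B3LYP/def2-SVP, 10.4 kcal/mol at ωB97M-V/def2-TZVP and 13.6 kcal/mol at ωB97X-D/def2-TZVP.

The reaction energies are a separate matter. At the level of the geometries the calculation gives a reaction energy of -21.3 kcal/mol in electronic energy between the separate, relaxed molecules of the two sides at B3LYP-D3(BJ)/def2-SVP in the gas phase. With the dispersion term left out, the result is a reaction energy of -10.0 kcal/mol in electronic energy between the separate, relaxed molecules of the two sides at B3LYP/def2-SVP//B3LYP-D3(BJ)/def2-SVP in the gas phase. The two single-point levels with the other basis set come next, with a reaction energy of -28.4 kcal/mol in electronic energy between the separate, relaxed molecules of the two sides at ωB97M-V/def2-TZVP//B3LYP-D3(BJ)/def2-SVP in the gas phase. The remaining one yields a reaction energy of -24.3 kcal/mol in electronic energy between the separate, relaxed molecules of the two sides at ωB97X-D/def2-TZVP//B3LYP-D3(BJ)/def2-SVP in the gas phase.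

Now the shifts in the barrier, in the same order of levels. As for the dispersion term, at B3LYP-D3(BJ)/def2-SVP, in electronic energy, the D3(BJ) dispersion term lowers the barrier, counted from the separated molecules, by 11.7 kcal/mol. For the next level, set against B3LYP-D3(BJ)/def2-SVP, ωB97M-V/def2-TZVP//B3LYP-D3(BJ)/def2-SVP raises the barrier, counted from the separated molecules, by 3.9 kcal/mol, both in electronic energy in the gas phase. Finally, set against B3LYP-D3(BJ)/def2-SVP, ωB97X-D/def2-TZVP//B3LYP-D3(BJ)/def2-SVP raises the barrier, counted from the separated molecules, by 7.1 kcal/mol, both in electronic energy in the gas phase.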